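Let us put on the board what the forecaster had to work with: the drawn structures, the bonds that change, the method and the medium. What it lacked was every computed number, be it an energy, a length or a bond order.

The two molecules come next: partner A is `[CH2:8]=[C:2](C)[CH:5]=[O:3]`, which bears C2, O3, C5 and C8, and partner B is `[CH:9]1=[CH:1]CC1`, which bears C1 and C9. In partner A the chain runs from O3 through C5 and C2 to the methylene end C8, and C2 bears a methyl group. Partner B is a four-membered ring with one double bond, C1-C9. In the product, `C[C:2]1=[CH:5][O:3][C@@H:9]2CC[C@@H:1]2[CH2:8]1`, C8-C1 is a new bond and O3-C9 is a new bond, so a six-membered ring with one oxygen is joined onto the four-membered one. Inside partner A, C2-C5 rises to a double bond, while C8-C2 drops to a single bond and C5-O3 drops to a single bond. In partner B, C1-C9 drops to a single bond. At the transition state the reacting atoms form a ring of six atoms, and its shape is exo.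

Now the reasoning from the structures alone. The forecaster reasoned that the oxygen-bearing chain is the electron-poor side and that the small ring is a reactive alkene. It expected the change of the ring carbons from trigonal to tetrahedral to bring the barrier down relative to an ordinary alkene. The methyl group on C2 was thought to push the barrier up mildly, and it should also dampen the electrophilic character of C8. For the geometry, the forecaster argued that C8-C1 joins a nucleophilic alkene carbon to the electrophilic chain end, so that this contact should be the tighter of the two. It reasoned that overlap at the oxygen end is weaker, so that O3-C9 should still be considerably stretched. The forecaster judged that neither bond would be near its final length, and it concluded that the saddle point would be a compromise between the two sides, a central one.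

We turn to the optimised saddle point, and we start with the carbon-carbon contact. The calculation places C8-C1 at 2.06 Å at the transition state, against C8-C1 at 1.54 Å at the product end of the path. On this distance, the blind forecast of 2.12 Å for C8-C1 at the transition state came out 0.06 Å too long, which counts as a hit. At the oxygen end the same structure has O3-C9 at 2.22 Å, and the finished bond has O3-C9 at 1.41 Å at the product end of the path. The blind forecast of 2.55 Å for O3-C9 at the transition state came out 0.33 Å too long.

How far have the bonds come? A word on terms: by bond order is meant the Wiberg bond order in the IAO basis, by charge the IAO charge, at B3LYP-D3(BJ)/def2-SVP. In these terms C8-C1 has made 45% of its change in bond order at the transition state, and O3-C9 has made 27% of its change in bond order. For the pair, the two forming bonds have made 36% of their change in bond order on average. As to where the saddle point lies along the way, the blind forecast that the transition state would be central does not hold: the transition state is early.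

Charge also moves between the two molecules: partner A has taken up 0.16 e of charge at the transition state. The frontier orbitals can be set beside this, where the gap from the HOMO of partner A to the LUMO of partner B at B3LYP-D3(BJ)/def2-SVP, 7.5 eV, is larger than the gap from the HOMO of partner B to the LUMO of partner A at B3LYP-D3(BJ)/def2-SVP, 5.0 eV.

Only now do we need energies, and the convention goes on the board once: energies are given in electronic energy at ωB97M-V/def2-TZVP//B3LYP-D3(BJ)/def2-SVP in the gas phase, unless something else is named, and a barrier is counted from the separated molecules. Bending the two molecules into their saddle-point shapes has a price, and the electronic distortion energy of partner B at B3LYP-D3(BJ)/def2-SVP in the gas phase, 9.6 kcal/mol, is smaller than that of partner A, 18.3 kcal/mol. Against that stands an electronic interaction energy of -10.7 kcal/mol between the two distorted partners at the transition state at B3LYP-D3(BJ)/def2-SVP in the gas phase. With the geometry method itself we obtain a barrier of 17.3 kcal/mol in electronic energy above the separated molecules at B3LYP-D3(BJ)/def2-SVP in the gas phase. Across the whole step we find a reaction energy in electronic energy between the separate, relaxed molecules of the two sides at ωB97M-V/def2-TZVP//B3LYP-D3(BJ)/def2-SVP in the gas phase that comes to -33.9 kcal/mol. The climb that matters for our comparison comes out as a barrier of 24.2 kcal/mol in electronic energy above the separated molecules at ωB97M-V/def2-TZVP//B3LYP-D3(BJ)/def2-SVP in the gas phase. For that height, the blind forecast of 24.0 kcal/mol for the barrier in electronic energy above the separated molecules at ωB97M-V/def2-TZVP//B3LYP-D3(BJ)/def2-SVP in the gas phase came out 0.2 kcal/mol too low, which counts as a hit.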